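What bonds change in the step `CC(=O)O/[CH:8]=[CH:6]/[CH:9]=[CH2:3].C1CC1[CH:1]=[S:7]>>CC(=O)O[C@H:8]1[CH:6]=[CH:9][CH2:3][S:7][C@H:1]1C1CC1`, how far is its barrier corrected, and what margin belongs to a further step of its class? The ring of atoms in which the bonds change has six members at the saddle point: C8, C6, C9 and C3 from one molecule, S7 and C1 from the other, in an endo transition state with cyclopropyl as the reference group. The step drawn here, read from left to right, is a hetero-Diels-Alder reaction of a diene with a thiocarbonyl compound. The diene `[CH2:3]=[CH:9]/[CH:6]=[CH:8]/OC(C)=O` is a chain of four carbons with double bonds C8-C6 and C9-C3; C8 bears an acetoxy group through its oxygen and one hydrogen, and C3 is a methylene end. The thiocarbonyl compound `[S:7]=[CH:1]C1CC1` has the double bond C1-S7, and C1 bears a cyclopropyl group and one hydrogen. Two bonds form: C8-C1 joins the acetoxy-bearing carbon to the thiocarbonyl carbon, and C3-S7 joins the methylene end to sulfur. C8-C6, C9-C3 and C1-S7 each drop to a single bond, and C6-C9 rises to a double bond. The product `CC(=O)O[C@H:8]1[CH:6]=[CH:9][CH2:3][S:7][C@H:1]1C1CC1` has a new six-membered ring of five carbons and one sulfur, with S7 bonded to C1 and C3, and with C8 and C1 as stereocentres. In the steps of this class two molecules meet at the saddle point; either barrier is a height above the separated molecules; energies, harmonic frequencies and geometries are from B3LYP-D3(BJ)/def2-SVP, gas phase. At absolute zero the vibrations still hold energy, the zero-point energy; its change up to the saddle point corrects the electronic barrier. The electronic barrier of this step, 4.4 kcal/mol, becomes 6.0 kcal/mol with zero-point energy: the correction amounts to +1.6 kcal/mol. In the 148 steps counted for this class the median correction is +1.4 kcal/mol, four in five from +0.9 kcal/mol to +1.8 kcal/mol; this step's correction lies inside that range. The class's lesson for a further step: electronic barrier plus 1.4 kcal/mol for the barrier with zero-point energy; a margin of 0.5 kcal/mol covered at least four in five counted steps. Checked on this step itself: 5.8 kcal/mol from the rule, 6.0 kcal/mol from the calculation, a distance of 0.2 kcal/mol, inside the margin.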